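`COC(=O)[C@H]1C[N:3]([Si:5](C)(C)C)[C:2]1=[O:4]`

In the drawn reactant a trimethylsilyl group sits on the ring nitrogen N3, with its silicon labelled Si5. Next to N3 stands C2, which carries the carbonyl oxygen O4. The ring holds four atoms. The carbon on the other side of C2 bears the ester group, and the remaining ring member is a methylene carbon bonded to N3. The reaction under study is `COC(=O)[C@H]1C[N:3]([Si:5](C)(C)C)[C:2]1=[O:4]>>COC(=O)[C@H]1C[N:3]=[C:2]1[O:4][Si:5](C)(C)C`. The step drawn here, read from left to right, is a 1,3-shift of a silyl group from nitrogen to oxygen. In the product Si5 is bonded to O4: Si5-O4 forms and Si5-N3 breaks. N3-C2 rises to a double bond, and C2-O4 drops to a single bond. The ester group and the ring carbon that bears it are unchanged in the drawing.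

The saddle point and the minima on both sides were optimised at B3LYP-D3(BJ)/def2-SVP. Energies at B3LYP-D3(BJ)/6-31G(d) and PBE0-D3(BJ)/def2-TZVP are single points on those geometries. The second of these levels differs from the geometry's level in basis set alone, the third in both functional and basis set. How high does the saddle point stand at each level, and how far apart do the numbers lie? What energy separates the two sides of the step?

For the energies, what follows is electronic energy at B3LYP-D3(BJ)/def2-SVP in the gas phase wherever nothing else is named, with each barrier counted from the reactant at its lowest located minimum. The transfer of Si5 from N3 to O4 faces a barrier in electronic energy above the reactant at its lowest located minimum at B3LYP-D3(BJ)/def2-SVP in the gas phase that comes to 40.1 kcal/mol. The single point with the second level yields a barrier in electronic energy above the reactant at its lowest located minimum at B3LYP-D3(BJ)/6-31G(d)//B3LYP-D3(BJ)/def2-SVP in the gas phase that comes to 38.6 kcal/mol. The remaining single point yields a barrier in electronic energy above the reactant at its lowest located minimum at PBE0-D3(BJ)/def2-TZVP//B3LYP-D3(BJ)/def2-SVP in the gas phase that comes to 38.5 kcal/mol.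

Now the two sides of the step, with the silyl group on nitrogen in one structure and on oxygen in the other. For this pair the calculation assigns a 13.2 kcal/mol reaction energy in electronic energy between the separate, relaxed molecules of the two sides at B3LYP-D3(BJ)/def2-SVP in the gas phase. The next single point brings an 11.5 kcal/mol reaction energy in electronic energy between the separate, relaxed molecules of the two sides at B3LYP-D3(BJ)/6-31G(d)//B3LYP-D3(BJ)/def2-SVP in the gas phase. The remaining one brings an 11.8 kcal/mol reaction energy in electronic energy between the separate, relaxed molecules of the two sides at PBE0-D3(BJ)/def2-TZVP//B3LYP-D3(BJ)/def2-SVP in the gas phase.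

How far does each single-point barrier lie from the barrier at the geometry's own level? Taking the levels in the same order, set against B3LYP-D3(BJ)/def2-SVP, B3LYP-D3(BJ)/6-31G(d)//B3LYP-D3(BJ)/def2-SVP lowers the barrier, counted from the reactant at its lowest located minimum, by 1.5 kcal/mol, both in electronic energy in the gas phase. For the remaining single point, set against B3LYP-D3(BJ)/def2-SVP, PBE0-D3(BJ)/def2-TZVP//B3LYP-D3(BJ)/def2-SVP lowers the barrier, counted from the reactant at its lowest located minimum, by 1.6 kcal/mol, both in electronic energy in the gas phase.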